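`FC(F)[CH2:5][OH:6].CC(=O)OC[CH:9]=[O:3]`

Reading the drawing first. C5 carries O6 and H5 and sits next to the difluoromethyl group. O6 bears H6. C9 is the carbonyl carbon of the second molecule, double-bonded to O3, and its neighbour is a methylene that carries the single-bonded oxygen of an acetate ester.

The step as drawn: `FC(F)[CH2:5][OH:6].CC(=O)OC[CH:9]=[O:3]>>FC(F)[CH:5]=[O:6].CC(=O)OC[CH2:9][OH:3]`.

The step drawn here, read from left to right, is an uncatalysed transfer of two hydrogens from an alcohol to a carbonyl group.

H5-C9 and H6-O3 form, while H5-C5 and O6-H6 break. C5-O6 rises to a double bond and C9-O3 drops to a single bond. The alcohol side ends up as an aldehyde, and the aldehyde side ends up as an alcohol.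

What could be said from the structures alone? The forecaster reasoned that two fluorines beside a newly formed carbonyl would raise its energy. It reasoned that the oxygen substituent one carbon away from the other carbonyl would be a milder perturbation. The forecaster concluded that the balance would tilt toward the starting side. The forecaster expected an uphill step.

For the climb, the forecaster assumed that the double transfer would demand charge separation at the transition state. It reasoned that the difluoromethyl group would drain electron density and make H5 less hydridic. The ester-bearing substituent was thought to help slightly at C9. The forecaster expected the uphill balance to add to the barrier as well.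

Now for how high it is. Unless something else is named, an energy here is an electronic energy at ωB97M-V/def2-TZVP on geometries from B3LYP-D3(BJ)/def2-SVP in the gas phase and a barrier is counted from the separated molecules. The calculation gives a barrier of 31.7 kcal/mol in electronic energy above the separated molecules at ωB97M-V/def2-TZVP//B3LYP-D3(BJ)/def2-SVP in the gas phase.

The blind forecast of 42.0 kcal/mol for the barrier in electronic energy above the separated molecules at ωB97M-V/def2-TZVP//B3LYP-D3(BJ)/def2-SVP in the gas phase turned out 10.3 kcal/mol too high.

Where does the count start? The second zero is the complex that the two partners form, and from there the saddle point stands at a barrier of 36.3 kcal/mol in electronic energy above the complex of the two partners at ωB97M-V/def2-TZVP//B3LYP-D3(BJ)/def2-SVP in the gas phase. Counted from the complex of the two partners the barrier in electronic energy at B3LYP-D3(BJ)/def2-SVP in the gas phase is 8.2 kcal/mol higher than counted from the separated molecules. The depth of the complex is no sharp number here: in a double-zeta basis close partners borrow each other's basis functions, and that lowers both the complex and the transition state by a few kcal/mol against the separated molecules.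

Next, the same geometries under other methods. On the geometries optimised at B3LYP-D3(BJ)/def2-SVP, the saddle point's and those of the minima on both sides, the barrier in electronic energy above the separated molecules in the gas phase comes to 21.6 kcal/mol at B3LYP-D3(BJ)/def2-SVP, 24.7 kcal/mol at B3LYP-D3(BJ)/6-31G(d), 30.7 kcal/mol at ωB97X-D/6-311+G(d,p) and 31.7 kcal/mol at ωB97M-V/def2-TZVP. Taking the shifts one at a time, in electronic energy in the gas phase, the change from B3LYP-D3(BJ)/def2-SVP to B3LYP-D3(BJ)/6-31G(d)//B3LYP-D3(BJ)/def2-SVP raises the barrier, counted from the separated molecules, by 3.1 kcal/mol. The second shift is of the same kind: in electronic energy in the gas phase, the change from B3LYP-D3(BJ)/def2-SVP to ωB97X-D/6-311+G(d,p)//B3LYP-D3(BJ)/def2-SVP raises the barrier, counted from the separated molecules, by 9.1 kcal/mol.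

Last, the medium. At B3LYP-D3(BJ)/def2-SVP, in electronic energy, a conductor-like polarizable continuum model of acetonitrile in place of the gas phase raises the barrier, counted from the separated molecules, by 4.2 kcal/mol. Same solvent, other model: at B3LYP-D3(BJ)/def2-SVP, in electronic energy, the SMD (solvation model based on density) continuum model of acetonitrile in place of the gas phase raises the barrier, counted from the separated molecules, by 3.4 kcal/mol. Then the second solvent: at B3LYP-D3(BJ)/def2-SVP, in electronic energy, a conductor-like polarizable continuum model of toluene in place of the gas phase raises the barrier, counted from the separated molecules, by 2.3 kcal/mol. Its other model comes to this: at B3LYP-D3(BJ)/def2-SVP, in electronic energy, the SMD (solvation model based on density) continuum model of toluene in place of the gas phase raises the barrier, counted from the separated molecules, by 1.9 kcal/mol.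

Where does the step lead? The two sides differ by a reaction energy of 5.1 kcal/mol in electronic energy between the separate, relaxed molecules of the two sides at ωB97M-V/def2-TZVP//B3LYP-D3(BJ)/def2-SVP in the gas phase.

The blind forecast of 4.0 kcal/mol for the reaction energy in electronic energy between the separate, relaxed molecules of the two sides at ωB97M-V/def2-TZVP//B3LYP-D3(BJ)/def2-SVP in the gas phase turned out 1.1 kcal/mol too low, which counts as a hit.

The path itself has a reaction energy of 4.2 kcal/mol in electronic energy between the minima at the two ends of the path at ωB97M-V/def2-TZVP//B3LYP-D3(BJ)/def2-SVP in the gas phase.

The same path also carries a reaction energy of 3.0 kcal/mol in electronic energy between the minima at the two ends of the path at B3LYP-D3(BJ)/def2-SVP in the gas phase.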